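In `C=C[N:7](O)[CH2:2][O:4][CH:8]=C` the nitrogen N7 carries a hydroxyl group, a vinyl group and the methylene carbon C2. C2 is bonded on its other side to the oxygen O4, and O4 holds the vinyl carbon C8. So N7, C2 and O4 lie in a chain, and C8 hangs at the oxygen end of it.

What must happen to reach `[CH2:2]=[O:4]` and `C=C[N:7](O)[CH:8]=C`? N7-C8 forms, C8-O4 breaks and C2-N7 breaks. C2-O4 rises to a double bond. The four reacting atoms make up a ring of four atoms at the transition state, and the vinyl group passes from oxygen to nitrogen across it.

What would one expect from the structures alone? The forecaster reasoned that a four-centre arrangement with substitution at a trigonal carbon should be costly. It reasoned that the lone pairs on nitrogen and oxygen would temper the cost, and it guessed the barrier on that footing. The forecaster argued that the enol ether oxygen should be a poor leaving group until C8 is pushed toward tetrahedral. It therefore expected N7-C8 to change before C8-O4. The forecaster pictured the changes at C2 and those at C8 as happening apart, so that the path would run in two stages. It expected the single transition state to be central, between those stages.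

Two conventions are needed for the walk along the path. For the energies, barriers are counted from the minimum at the reactant end of the path; unless something else is named they are given in electronic energy, in the gas phase, at B3LYP-D3(BJ)/def2-SVP. For the bonds, charges are IAO charges and bond orders are Wiberg bond orders in the IAO basis.

Where does the top of the path lie, and how do the three bonds stand there? The thing to look at is C8, which is held by nitrogen and oxygen at once, and beside it the bond from C2 to nitrogen. In the calculation, 35% into the stretch of the path in which the bonds change, the electronic energy at B3LYP-D3(BJ)/def2-SVP in the gas phase stands at 64.4 kcal/mol above the minimum at the reactant end of the path; N7-C8 is 1.69 Å long (bond order 0.65), C8-O4 is 1.78 Å long (0.50), C2-N7 is 1.52 Å long (0.85).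

How high is that? The climb amounts to a 64.4 kcal/mol barrier in electronic energy above the minimum at the reactant end of the path at B3LYP-D3(BJ)/def2-SVP in the gas phase. A single-point energy on the same geometry yields a 60.8 kcal/mol barrier in electronic energy above the minimum at the reactant end of the path at ωB97M-V/def2-TZVP//B3LYP-D3(BJ)/def2-SVP in the gas phase. On the height, the blind forecast of 38.0 kcal/mol for the barrier in electronic energy above the minimum at the reactant end of the path at B3LYP-D3(BJ)/def2-SVP in the gas phase came out 26.4 kcal/mol too low.

Now the position of the saddle point. The blind forecast that the transition state would be central holds: judged by how far the bond changes have come, the transition state is central.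

Do the two bonds at C8 change one after the other? The forecast that N7-C8 would change before C8-O4 along the path does not hold: along the path N7-C8 and C8-O4 change together. The third bond has its own place in the sequence: along the path C8-O4 changes before C2-N7.

How many stages does that make? As to the shape of the path, the blind forecast that the path would run in two stages does not hold: the path has a single stage.

What remains is the product end, where the question is how the formaldehyde fragment stands relative to the nitrogen and to C8. There, 99% into the stretch of the path in which the bonds change, the electronic energy at B3LYP-D3(BJ)/def2-SVP in the gas phase stands at 21.7 kcal/mol above the minimum at the reactant end of the path; N7-C8 is 1.41 Å long (bond order 1.05), C8-O4 is 2.65 Å long (0.01), C2-N7 is 2.27 Å long (0.11).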